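Start with what sits where, as drawn: `C/[N:6]=[C:7](\c1ccc(Cl)cc1)[O:1][C:9](C)=O>>C[N:6]([C:7](c1ccc(Cl)cc1)=[O:1])[C:9](C)=O`. As drawn, from left to right, this step is a Mumm rearrangement. In the reactant `C/[N:6]=[C:7](/[O:1][C:9](C)=O)c1ccc(Cl)cc1`, N6 carries a methyl group and is double-bonded to C7. C7 is the hub of the molecule: besides N6, it holds a para-chlorophenyl ring and O1. O1 is a bridging oxygen, single-bonded to C7 on one side and to C9 on the other. C9 is the carbonyl carbon of an acetyl group, so it has a methyl group and a carbonyl oxygen of its own. That carbonyl oxygen carries no label. The chlorine stands para on the ring, attached to a ring carbon well outside the set of reacting atoms. No atom in either structure has a formal charge.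

All the bond changes lie among four atoms: N6, C7, O1 and C9. N6-C9 forms, a new carbon-nitrogen bond. O1-C9 breaks. C7-O1 rises to a double bond. C7-N6 drops to a single bond. C9 keeps its methyl group and its carbonyl oxygen on both sides of the arrow, and its partner changes from O1 to N6. C7 keeps the same three neighbours on both sides: N6, O1 and the ring carbon.

The product `C[C:9](=O)[N:6](C)[C:7](=[O:1])c1ccc(Cl)cc1` is an imide: N6 now bears three carbons, namely the methyl carbon, C7 and C9, and O1 is now a carbonyl oxygen on C7, with C7 as its one neighbour.

Barriers from the reactant at its lowest located minimum, in electronic energy, in the gas phase, on geometries optimised at B3LYP-D3(BJ)/def2-SVP. Between M06-2X/def2-TZVP and ωB97M-V/def2-TZVP this step's barrier moves by -2.0 kcal/mol: from 21.8 kcal/mol to 19.8 kcal/mol. Among the 96 steps of its class computed alike the median move is -2.5 kcal/mol; between -2.9 kcal/mol and -2.1 kcal/mol lie eight of ten: this step lies over the upper end of that span. Add the class's median to a barrier at M06-2X/def2-TZVP: in eight of ten or more of these steps the sum lay within 0.4 kcal/mol of the barrier at ωB97M-V/def2-TZVP; on a next step of the class allow for as much. On this step itself 21.8 kcal/mol with the median added gives 19.3 kcal/mol, 0.5 kcal/mol from the 19.8 kcal/mol at ωB97M-V/def2-TZVP: outside that allowance; taken as it is, the barrier at M06-2X/def2-TZVP misses that at ωB97M-V/def2-TZVP by 2.0 kcal/mol; this step is itself among the 96 steps counted.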